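Here is the problem as it is set. We are given the step `C=[C:3](/[C:2](O)=[N:9]/C)[CH2:8]O>>C=[C:3]=[C:2](O)[N:9](C)[CH2:8]O`, a single reactant giving a single product. How high is the barrier, and where between reactant and product does the transition state stand? On the convention: barriers are counted from the reactant as the data set optimised it on its own; unless something else is named they are given in electronic energy, in the gas phase, at B3LYP-D3/TZVP. The energies are the RGD1 data set's own, at B3LYP-D3/TZVP; the set assigned the saddle point to this reaction with a trained classifier and reports no path followed from it at a DFT level; bond orders and charges are ours, at B3LYP-D3(BJ)/def2-SVP on the data set's geometries.

We begin with what is drawn. In the reactant, C3 carries a terminal methylene group, the hydroxymethyl carbon C8, and C2. C2 bears a hydroxyl group and is double-bonded to N9, which carries a methyl group. In the product, C8 sits on N9, and C3 is the middle carbon of an allene. Two bonds are swapped: C8-C3 breaks and C8-N9 forms. In the drawing C2-C3 rises to a double bond and C2-N9 drops to a single bond. The atoms C8, C3, C2 and N9 make up a ring of four at the saddle point.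

What would one say from the structures alone? The forecaster reasoned that a saturated carbon is shifting between the two outer atoms of a three-atom unit, with no lone pair of its own to help. It thought that such a shift is electronically disfavoured, so both partial bonds should be stretched. The forecaster judged that the hydroxyl group on C8 could steady some positive charge on the migrating carbon, and that the help would be limited. It expected the product to lie above the reactant, because a carbon-carbon bond is traded for a carbon-nitrogen bond that it thought weaker and an allene is made. It reasoned that the breaking bond should be stretched somewhat beyond the forming one, because a carbon-nitrogen bond was thought to be the shorter at equilibrium.

Now the geometry. For the ring of four the calculation gives 2.18 Å for C8-N9 and 2.56 Å for C8-C3 at the transition state. On the forming bond: the forecast of 2.05 Å for C8-N9 came out 0.13 Å too short, which counts as a hit. On the breaking bond: the forecast of 2.15 Å for C8-C3 came out 0.41 Å too short.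

How far has each bond come? One word on terms: by bond order is meant the Wiberg bond order in the IAO basis, by charge the IAO charge, at B3LYP-D3(BJ)/def2-SVP on the data set's geometries. The calculation gives a bond order of 0.37 for C8-N9 at the transition state and a bond order of 0.29 for C8-C3. On how far each has changed: C8-N9 has made 36% of its change in bond order, and C8-C3 has made 71% of its change in bond order. C8-C3 is further along than C8-N9 at the transition state. For the two bonds of the backbone we find a bond order of 1.30 for C2-C3 at the transition state and a bond order of 1.48 for C2-N9. The charges at the three corners that trade bonds are 0.06 e on C8, -0.27 e on C3 and -0.33 e on N9. On the position we asked about: the two forming and breaking bonds have made 54% of their change in bond order on average, and the transition state is central.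

Then the energies. For the two sides the calculation gives a 25.4 kcal/mol reaction energy in electronic energy at B3LYP-D3/TZVP in the gas phase (between the molecules of the two sides, each as the data set optimised it on its own). For the climb itself it gives an 89.0 kcal/mol barrier in electronic energy at B3LYP-D3/TZVP in the gas phase (above the reactant as the data set optimised it on its own). On the height: the blind forecast of 58.0 kcal/mol for the barrier in electronic energy at B3LYP-D3/TZVP in the gas phase (above the reactant as the data set optimised it on its own) came out 31.0 kcal/mol too low. For the way back we have a reverse barrier in electronic energy at B3LYP-D3/TZVP in the gas phase (above the product as the data set optimised it on its own) that comes to 63.7 kcal/mol.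

Answer: a barrier of 89.0 kcal/mol in electronic energy at B3LYP-D3/TZVP in the gas phase (above the reactant as the data set optimised it on its own); a central transition state.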